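Read the two partners as drawn. In `CC(C)[C:3]#[N+:9][O-:4]` the carbon C3 carries an isopropyl group and is joined in a line to N9 and O4, with a formal plus on the nitrogen and a formal minus on the oxygen. In `C/[CH:5]=[CH:7]/Br` the alkene carbon C5 bears a methyl group and C7 bears the bromine. In the product `CC(C)[C:3]1=[N:9][O:4][C@H:7](Br)[C@H:5]1C` a ring has been closed. C3-C5 forms and O4-C7 forms, so the methyl-bearing carbon ends up next to the isopropyl-bearing one and the bromine sits on the carbon next to oxygen. The reacting atoms make a ring of five at the transition state.

How high is the climb to that saddle point, and what does that number stand for? A convention is needed before any figure: energies are given in electronic energy at ωB97M-V/def2-TZVP//B3LYP-D3(BJ)/def2-SVP in the gas phase, unless something else is named, and a barrier is counted from the separated molecules. On those terms the cycloaddition has a barrier of 15.2 kcal/mol in electronic energy above the separated molecules at ωB97M-V/def2-TZVP//B3LYP-D3(BJ)/def2-SVP in the gas phase.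

What happens to the figure on the way from the bare electronic energy to a free energy? As for the vibrational ground level, going from electronic energy to electronic energy with zero-point energy at B3LYP-D3(BJ)/def2-SVP in the gas phase moves the barrier, counted from the separated molecules, by 0.8 kcal/mol, which counts as about the same. For the heat content, going from electronic energy to enthalpy at B3LYP-D3(BJ)/def2-SVP in the gas phase moves the barrier, counted from the separated molecules, by 0.3 kcal/mol, which counts as about the same. The free energy of activation is the difference in free energy between the transition state and the chosen starting point, and it is the quantity that enters a rate expression. For that step, going from electronic energy to free energy (harmonic, 1 atm) at B3LYP-D3(BJ)/def2-SVP in the gas phase raises the barrier, counted from the separated molecules, by 13.4 kcal/mol. With the soft vibrations handled differently, going from electronic energy to free energy (low modes after Grimme, 1 atm) at B3LYP-D3(BJ)/def2-SVP in the gas phase raises the barrier, counted from the separated molecules, by 14.1 kcal/mol. Changing the standard state, the same saddle point shows a barrier of 26.7 kcal/mol in free energy (harmonic, 1 M) above the separated molecules at ωB97M-V/def2-TZVP//B3LYP-D3(BJ)/def2-SVP in the gas phase.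

From where is the count made, and which other starting point is there for two molecules that meet ahead of the reaction? For the same saddle point the computed result is then a barrier of 20.8 kcal/mol in electronic energy above the complex of the two partners at ωB97M-V/def2-TZVP//B3LYP-D3(BJ)/def2-SVP in the gas phase.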